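The nitrone `[CH2:3]=[N+:9]([O-:5])C1CC1` carries a cyclopropyl group on N9, which bears the formal plus charge, and O5 next to it bears the formal minus charge. Its carbon C3 is a bare methylene end. The alkyne `[CH:4]#[C:8]c1ncco1` has one hydrogen on C4, and C8 carries the oxazole ring through the ring carbon between oxygen and nitrogen.

What does the drawing ask of these atoms? The whole step is `C1CC1[N+:9](=[CH2:3])[O-:5].c1coc([C:8]#[CH:4])n1>>c1coc([C:8]2=[CH:4][CH2:3][N:9](C3CC3)[O:5]2)n1`. The step drawn here, read from left to right, is a 1,3-dipolar cycloaddition of a nitrone to an alkyne. C3-C4 forms and O5-C8 forms, C3-N9 drops to a single bond, and C4-C8 drops to a double bond. The product holds a ring of five atoms, with the oxazole ring on C8 and the cyclopropyl group on N9.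

How hard should the step be? The forecaster reasoned that the bare C3 made the nitrone a reactive dipole. It thought conjugation with the oxazole ring would help the alkyne engage. The forecaster argued that an alkyne would be a poorer partner than an alkene because the linear unit must bend and the triple bond was strong.

And where should the step lead? The forecaster reasoned that two pi bonds would give way to two new sigma bonds. It expected a stable cyclic product that kept the new double bond conjugated with the oxazole ring. It judged the step exothermic.

How high is the barrier, then? Here the level is ωB97M-V/def2-TZVP//B3LYP-D3(BJ)/def2-SVP in the gas phase, energies are told in electronic energy and a barrier is measured from the separated molecules, save where something else is named. The calculation gives a barrier of 11.5 kcal/mol at ωB97M-V/def2-TZVP//B3LYP-D3(BJ)/def2-SVP in the gas phase, in electronic energy, above the separated molecules. The blind forecast of 13.0 kcal/mol for the barrier in electronic energy above the separated molecules at ωB97M-V/def2-TZVP//B3LYP-D3(BJ)/def2-SVP in the gas phase was 1.5 kcal/mol too high, which counts as a hit.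

What happens when other kinds of energy replace the bare electronic energy? Zero-point energy brings a barrier of 12.4 kcal/mol at ωB97M-V/def2-TZVP//B3LYP-D3(BJ)/def2-SVP in the gas phase, in electronic energy with zero-point energy, above the separated molecules. Enthalpy brings a barrier of 12.1 kcal/mol at ωB97M-V/def2-TZVP//B3LYP-D3(BJ)/def2-SVP in the gas phase, in enthalpy, above the separated molecules. Free energy brings a barrier of 24.8 kcal/mol at ωB97M-V/def2-TZVP//B3LYP-D3(BJ)/def2-SVP in the gas phase, in free energy (harmonic, 1 atm), above the separated molecules. Put as a shift, the barrier, counted from the separated molecules, rises by 13.3 kcal/mol when free energy (harmonic, 1 atm) takes the place of electronic energy at B3LYP-D3(BJ)/def2-SVP in the gas phase.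

The treatment of low modes after Grimme places each vibration's entropy between that of a harmonic oscillator and that of a free rotor, the softer the vibration the closer to the rotor, and it leaves zero-point energy and enthalpy harmonic. This treatment brings a barrier of 25.6 kcal/mol at ωB97M-V/def2-TZVP//B3LYP-D3(BJ)/def2-SVP in the gas phase, in free energy (low modes after Grimme, 1 atm), above the separated molecules. Changing the standard state brings a barrier of 22.9 kcal/mol at ωB97M-V/def2-TZVP//B3LYP-D3(BJ)/def2-SVP in the gas phase, in free energy (harmonic, 1 M), above the separated molecules and, for the low-mode treatment, a barrier of 23.7 kcal/mol at ωB97M-V/def2-TZVP//B3LYP-D3(BJ)/def2-SVP in the gas phase, in free energy (low modes after Grimme, 1 M), above the separated molecules.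

From where is the climb counted? The two partners also form a complex at the reactant end of the path. The same saddle point then has a barrier of 16.8 kcal/mol at ωB97M-V/def2-TZVP//B3LYP-D3(BJ)/def2-SVP in the gas phase, in electronic energy, above the complex of the two partners. Its free-energy counterpart is a barrier of 19.1 kcal/mol at ωB97M-V/def2-TZVP//B3LYP-D3(BJ)/def2-SVP in the gas phase, in free energy (harmonic, 1 atm), above the complex of the two partners. Counted from the complex of the two partners the barrier in electronic energy at B3LYP-D3(BJ)/def2-SVP in the gas phase is 7.4 kcal/mol higher than counted from the separated molecules. The depth of the complex is no sharp number here: in a double-zeta basis close partners borrow each other's basis functions, and that lowers both the complex and the transition state by a few kcal/mol against the separated molecules.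

Where does the step lead? The step has a reaction energy of -53.5 kcal/mol at ωB97M-V/def2-TZVP//B3LYP-D3(BJ)/def2-SVP in the gas phase, in electronic energy, between the separate, relaxed molecules of the two sides. The blind forecast of -31.0 kcal/mol for the reaction energy in electronic energy between the separate, relaxed molecules of the two sides at ωB97M-V/def2-TZVP//B3LYP-D3(BJ)/def2-SVP in the gas phase was 22.5 kcal/mol too high. The path has a reaction energy of -44.8 kcal/mol at ωB97M-V/def2-TZVP//B3LYP-D3(BJ)/def2-SVP in the gas phase, in electronic energy, between the minima at the two ends of the path. The same path also has a reaction energy of -41.3 kcal/mol at B3LYP-D3(BJ)/def2-SVP in the gas phase, in electronic energy, between the minima at the two ends of the path.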